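How far along its path does the saddle point of this step lie, and does the step go with its class?

Let us begin with the groups on and next to the reacting atoms, as the reaction draws them: `Fc1ccc([C:7]2=[C:3](C(F)(F)F)[CH2:1][C:9](=[O:8])[CH2:5]2)cc1>>[O+:8]#[C-:9].Fc1ccc([C:7](=[CH2:5])[C:3](C(F)(F)F)=[CH2:1])cc1`. C3 carries a trifluoromethyl group. C7, its partner in the carbon-carbon double bond of the ring, carries a para-fluorophenyl group. C1 and C5 are methylene carbons, each with two hydrogens and no other substituent. Each of them links the carbonyl carbon C9 to one end of that double bond: C1 is joined to C3, and C5 is joined to C7. Besides these two neighbours, C9 bears O8 and nothing else. Follow the atoms round and you find that the ketone `[O:8]=[C:9]1[CH2:5][C:7](c2ccc(F)cc2)=[C:3](C(F)(F)F)[CH2:1]1` is a five-membered ring of C9, C1, C3, C7 and C5.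

Two molecules stand on the right-hand side. Carbon monoxide, `[C-:9]#[O+:8]`, is made of C9 and O8, and it is drawn with a formal negative charge on C9 and a formal positive charge on O8. The diene, `[CH2:5]=[C:7]([C:3](=[CH2:1])C(F)(F)F)c1ccc(F)cc1`, holds the other four ring atoms as an open chain running C5, C7, C3, C1. The para-fluorophenyl group stays on C7 and the trifluoromethyl group stays on C3. C1 and C5 keep their hydrogens and are now the two ends of the chain.

The step drawn here, read from left to right, is a cheletropic loss of carbon monoxide from a cyclic ketone to a diene.

Now go through the bonds. Two bonds break, C5-C9 and C1-C9, and these are the two ring bonds that meet at C9. With both of them gone, C9 and O8 leave as one small molecule. C9-O8 rises from the double bond of the ketone to the triple bond drawn for carbon monoxide. The four remaining carbons change their bonding as well. C5-C7 rises to a double bond, C3-C1 rises to a double bond, and C7-C3 drops to a single bond. As drawn, all six of these changes belong to the same step, and the one double bond in the middle of the four-carbon chain gives way to one double bond at each end.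

Counted from the minimum at the reactant end of the path, the energies are electronic, at B3LYP-D3(BJ)/def2-SVP in the gas phase; how far a bond has come is measured by the share made of its change in Wiberg bond order from end to end of the path. This step's barrier is 55.6 kcal/mol and its reaction energy +29.6 kcal/mol. The saddle point in numbers: C5-C9 2.13 Å (bond order 0.40) and C1-C9 2.12 Å (bond order 0.40). There the two breaking bonds have come 58% of their way on the mean; in its class, 333 steps computed alike, the median is 58% and eight of ten lie between 56% and 60%: this step lies inside that span. Halved at the median of their reaction energies, +28.4 kcal/mol, these steps show a median of 57% at the saddle points of the less uphill half and of 58% in the other half: within a point of each other: in this class the two halves do not part; this step is of the more uphill half. Three classes, computed alike and ordered by their median reaction energies, each with that median and, behind it, the median of how far the bonds have come at its saddle points: 57 steps of the kind a 1,3-dipolar cycloaddition of an azomethine imine to an alkyne: -58.7 kcal/mol, 24%; 43 steps of the kind a retro-Diels-Alder loss of an alkene from a bicyclooctadiene to an arene: -10.3 kcal/mol, 50%; this step's own class, 333 steps: +28.4 kcal/mol, 58%. In this step's class the bonds have come within 2 points of the class's median in eight of ten or more of the steps: so much to allow for on a next step of the class. With the geometries unchanged, a better level, ωB97M-V/def2-TZVP, gives this step a reaction energy of +24.6 kcal/mol. At ωB97M-V/def2-TZVP the median reaction energy for this step's class would be about +24 kcal/mol in place of +28.4 kcal/mol.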